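Note to self, start from the drawing. Left side, `C/[CH:9]=[CH:4]/[CH2:1][O:5][C:2]#[N:6]`: C9 carries a methyl group and a hydrogen and is double-bonded to C4, with that double bond drawn trans; C1 is a methylene group between C4 and O5; O5 carries the cyano group, C2 triple-bonded to N6. Right side, `C[C@@H:9]([CH:4]=[CH2:1])[N:6]=[C:2]=[O:5]`: C9 carries the same methyl group and hydrogen, C4 and C1 form a vinyl group on C9, and C9 is a stereocentre as drawn. The step drawn here, read from left to right, is a [3,3]-sigmatropic rearrangement of an allylic cyanate or thiocyanate to an isocyanate or isothiocyanate. Across the arrow, N6-C9 is the new bond and O5-C1 is lost. C4-C9 drops to a single bond, and C1-C4 rises to a double bond, leaving C1 as the methylene end of the alkene. C2-O5 rises to a double bond. N6-C2, triple on the left, is drawn double on the right. Reaction energies are differences between the reactant and the product, each at its lowest located minimum; all energies are electronic energies in the gas phase; one set of geometries, optimised at B3LYP-D3(BJ)/def2-SVP, serves both levels. The reaction energy of this step is -29.0 kcal/mol at B3LYP-D3(BJ)/def2-SVP, -25.4 kcal/mol at ωB97M-V/def2-TZVP: a shift of +3.6 kcal/mol. For this class (378 counted steps), the median shift is +5.6 kcal/mol, with eight of ten between +2.3 kcal/mol and +8.8 kcal/mol; this step is among those counted and lies inside that span. For a further step in this class, the reaction energy at ωB97M-V/def2-TZVP is estimated as the one at B3LYP-D3(BJ)/def2-SVP plus 5.6 kcal/mol, with a margin of 3.3 kcal/mol (how far the span above reaches from its median); that margin is on the change of level alone. This step by the rule: -29.0 kcal/mol plus 5.6 kcal/mol comes to -23.4 kcal/mol; the calculation at ωB97M-V/def2-TZVP has -25.4 kcal/mol; 2.0 kcal/mol apart, inside the margin.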